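Bonds to make and break in `CC[C:7]#[N+:9][N-:5][C:2](C)=[CH2:1]>>CC[C:7]1=[N:9][N:5]=[C:2](C)[CH2:1]1`: C7-C1 is the one bond to make, and no bond breaks as drawn. The step drawn here, read from left to right, is a 1,5-electrocyclisation of an N-vinyl nitrile imine.

Left side: an open chain, with the formal minus charge on N5 and the formal plus charge on N9. C7 is triple-bonded to N9 and bears an ethyl group. N5 links N9 to C2, and C2 bears a methyl group and is double-bonded to the terminal methylene carbon C1. Right side: a neutral five-membered ring, running C7, N9, N5, C2, C1, with no formal charges. N9 and N5 are ring neighbours and carry no substituent. C1 is a ring methylene between C2 and C7. C7-N9 drops from triple to double. N5-C2 rises to a double bond. C2-C1 drops to a single bond.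

The comparison is of electronic energies in the gas phase; only the level of the energy changes: the geometries are those of B3LYP-D3(BJ)/def2-SVP; a reaction energy is the difference between the reactant and the product, each at its lowest located minimum. At M06-2X/def2-TZVP this step's reaction energy is -45.3 kcal/mol; at ωB97M-V/def2-TZVP it is -50.5 kcal/mol: the reaction energy shifts by -5.2 kcal/mol. For this class (133 counted steps), the same change of level shifts the reaction energy by -5.8 kcal/mol in the median, by -6.5 kcal/mol to -5.1 kcal/mol in eight of ten; this step, one of those counted, lies inside that span. For a further step in this class, its reaction energy at M06-2X/def2-TZVP less 5.8 kcal/mol stands for the one at ωB97M-V/def2-TZVP, with a margin of 0.7 kcal/mol, that span's farthest reach from its median; it is the shift's spread that the margin measures: how near either level comes to the true value is another matter. For this step the rule yields -45.3 kcal/mol less 5.8 kcal/mol, that is -51.1 kcal/mol, against -50.5 kcal/mol at ωB97M-V/def2-TZVP, 0.6 kcal/mol away, inside the margin.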